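In the reaction `o1c(c(/C=C/C(/[CH:5]=[CH:3]/c2c(C)onc2C)=O)c(n1)C)C.C1[CH:4]=[CH:7][CH:8]=[CH:6]1.N(C1CCCCC1)C(Nc1cc(C(F)(F)F)cc(C(F)(F)F)c1)=S>>C(=O)([C@H:5]1[C@H:3](c2c(noc2C)C)[C@H:4]2[CH:7]=[CH:8][C@@H:6]1C2)/C=C/c1c(onc1C)C.N(c1cc(cc(C(F)(F)F)c1)C(F)(F)F)C(NC1CCCCC1)=S`, C5 bears the carbonyl group and C3 bears a dimethylisoxazole ring, while C4 and C6 are the two ring carbons bonded to the methylene group of the cyclopentadiene. C7 and C8 carry hydrogen and lie between C4 and C6. Beyond the carbonyl group, the substrate holds a second carbon-carbon double bond with its own dimethylisoxazole ring, and this unit appears unchanged in the product. The aryl cyclohexyl thiourea, whose aryl ring bears two trifluoromethyl groups, stands on both sides of the arrow as the same molecule, and no bond of it changes in the drawing.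

As drawn, the step is a Diels-Alder reaction of an unsaturated carbonyl compound with a thiourea beside it.

A comparison of the two sides of the arrow gives the bond changes. C3-C4 and C5-C6 are new bonds, and they join the substrate to the cyclopentadiene. C3-C5 falls to a single bond. C4-C7 and C8-C6 drop to single bonds, and C7-C8 rises to a double bond. The methylene group of the cyclopentadiene bridges C4 and C6 in the product. Geometries and energies stem from OrbMol v2, a neural network potential. The potential imitates ωB97M-V/def2-TZVPD. Energies and geometries both include a correction from a small network taught on like steps at the potential's target DFT level.

C3 and C5 carry different groups. Are C3-C4 and C5-C6 equal in length at the transition state, and if they differ, which one is shorter? C3-C4 at the transition state, 2.13 Å, is shorter than C5-C6, 2.25 Å. In the product, the new bonds appear with C3-C4 measuring 1.57 Å at the path's product end and C5-C6 measuring 1.57 Å at the product end.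

GFN2-xTB provided the bond orders, of Wiberg's kind. What bond orders do the new contacts carry at the saddle point? The computation gives a C3-C4 bond order of 0.37 at the saddle and a C5-C6 bond order of 0.27. And how far have the bonds of the reacting carbon framework changed there? The alkene bond of the substrate shows a C3-C5 bond order of 1.38. In the cyclopentadiene, the bonds drawn double show a C4-C7 bond order of 1.43 and a C8-C6 bond order of 1.46, and the bond drawn single between them shows a C7-C8 bond order of 1.41.

How high is the barrier to this transition state? Energies are gas-phase electronic energy, measured from the minimum on the reactant side; at the reactant end the molecules lie together as one complex. This step has a 20.9 kcal/mol barrier. What energy separates the two sides of the arrow? The calculation arrives at a -17.0 kcal/mol reaction energy, between the path's two minima, the products staying together as one complex. Only one starting arrangement and conformer of the partners was followed. Not drawn is a hydrogen bond at all three points, from a hydrogen on nitrogen of the aryl cyclohexyl thiourea to a carbonyl oxygen. The carbonyl group on the alkene lies under the diene (endo), and the other approach is not told here.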